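`[CH:3]#[N+:7][S-:8].FC(F)(F)Oc1ccc([C:2]#[N:9])cc1`

Two bonds have to be made, C3-N9 and S8-C2, and no bond has to be broken outright, in the reaction as drawn: `[CH:3]#[N+:7][S-:8].FC(F)(F)Oc1ccc([C:2]#[N:9])cc1>>FC(F)(F)Oc1ccc(-[c:2]2[s:8][n:7][cH:3][n:9]2)cc1`. The step drawn here, read from left to right, is a 1,3-dipolar cycloaddition of a nitrile sulfide to a nitrile. One partner, `[CH:3]#[N+:7][S-:8]`, is a chain of three heavy atoms. At one end, C3 bears one hydrogen and is joined by a triple bond to N7. N7 carries a formal positive charge and is joined by a single bond to S8, the other end of the chain, which carries a formal negative charge. The other partner, `[N:9]#[C:2]c1ccc(OC(F)(F)F)cc1`, is a benzene ring with two substituents para to each other: a cyano group and a trifluoromethoxy group. The cyano group supplies C2 and N9, joined by a triple bond. C2 is attached to a carbon of the benzene ring, and N9 is a terminal nitrogen with no other substituent. The trifluoromethoxy group is attached through its oxygen to the benzene ring at the opposite position, and none of its bonds is among those that change. The new bond C3-N9 joins the hydrogen-bearing end of the chain to the cyano nitrogen, and the new bond S8-C2 joins the sulfur end to the cyano carbon. C3-N7 and N9-C2 are each drawn as triple bonds in the reactants and as bonds of a ring in the product. The product, `FC(F)(F)Oc1ccc(-[c:2]2[n:9][cH:3][n:7][s:8]2)cc1`, has a new five-membered ring of C2, N9, C3, N7 and S8 and carries no formal charges; in that ring C2 bears the benzene ring and C3 keeps its hydrogen. Gas phase, electronic energies, barriers from the separated molecules; the geometries come from B3LYP-D3(BJ)/def2-SVP. This step's barrier is 9.9 kcal/mol at M06-2X/def2-TZVP and 8.5 kcal/mol at ωB97M-V/def2-TZVP: it moves by -1.4 kcal/mol. Its class, 32 steps computed alike, has a median of -1.7 kcal/mol for that change, with eight of ten from -1.9 kcal/mol to -1.0 kcal/mol: this step lies inside that span. A next step of this class computed alike: its barrier at M06-2X/def2-TZVP plus the class's median, give or take 0.7 kcal/mol, is what to expect at ωB97M-V/def2-TZVP: it held in eight of ten or more of these steps. For this step too the sum came within the allowance: 8.2 kcal/mol, 0.3 kcal/mol from its barrier at ωB97M-V/def2-TZVP; without the median added the miss is 1.4 kcal/mol; this step is itself among the 32 steps counted.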